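`O=[N+]([O-])c1ccc([C:8]2=[CH:1][C@@H:3]3[C:11](C(F)(F)F)=[CH:6][C@H:10]2[C:9](=O)[O:7]3)cc1`

Reading this drawing the way I read any bridged compound, I start with what hangs on the ring carbons. C3 is a bridgehead carbon with one hydrogen and the ring oxygen O7 on it, and its neighbour C11 carries the trifluoromethyl group. C10 is the other bridgehead, also with one hydrogen, and it holds the carbonyl carbon C9; its neighbour C8 carries the para-nitrophenyl group. The remaining two alkene carbons, C1 and C6, each carry one hydrogen, with C1 bonded to C3 and C6 bonded to C10. Written out with its labels, the step is `O=[N+]([O-])c1ccc([C:8]2=[CH:1][C@@H:3]3[C:11](C(F)(F)F)=[CH:6][C@H:10]2[C:9](=O)[O:7]3)cc1>>O=[C:9]=[O:7].O=[N+]([O-])c1ccc(-[c:8]2[cH:10][cH:6][c:11](C(F)(F)F)[cH:3][cH:1]2)cc1`. As drawn, from left to right, this step is a retro-Diels-Alder loss of carbon dioxide from the bicyclic adduct of a 2-pyrone and an alkyne.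

Now take the starting material apart by eye. Three bridges run between C3 and C10: the two-carbon bridge of C1 and C8 with the C8-C1 double bond, the two-carbon bridge of C11 and C6 with the C6-C11 double bond, and the lactone bridge of O7 and C9, where C9 also carries the carbonyl oxygen. The two alkene bridges and the two bridgeheads make up a six-membered carbon ring, running C8, C10, C6, C11, C3, C1 and back to C8.

The lactone bridge is what leaves. C10-C9 breaks and C3-O7 breaks; these are the two bonds that go, and no bond forms between atoms that were apart. O7 and C9 come away as carbon dioxide, `O=[C:9]=[O:7]`, and O7-C9 rises to a double bond.

The carbon ring remains and becomes a benzene ring. C10-C6, C10-C8, C11-C3 and C3-C1, all drawn single in the adduct, gain double-bond character, while C6-C11 and C8-C1, drawn double in the adduct, become bonds of the benzene ring. The product `O=[N+]([O-])c1ccc(-[c:8]2[cH:10][cH:6][c:11](C(F)(F)F)[cH:3][cH:1]2)cc1` is a biaryl: C8 holds the para-nitrophenyl group and, straight across the new ring, C11 holds the trifluoromethyl group. Each of C1, C3, C6 and C10 keeps its one hydrogen. As drawn, the carbon that loses O7 has the trifluoromethyl-bearing C11 beside it, and the carbon that loses C9 has the aryl-bearing C8 beside it.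

Energies are electronic, at B3LYP-D3(BJ)/def2-SVP in the gas phase, counted from the minimum at the reactant end of the path; how far a bond has come means the share made of its change in Wiberg bond order between the path's two ends. The step has a barrier of 14.4 kcal/mol and a reaction energy of -52.3 kcal/mol. The saddle point in numbers: C10-C9 1.74 Å (bond order 0.65) and C3-O7 1.92 Å (bond order 0.45). 39%: so far, on the mean, the two breaking bonds have come at the saddle point; over 372 steps of the class, computed alike, the median is 39%, and the middle eight tenths run from 36% to 41%: this step lies inside that span. Cut in two at their median reaction energy, -53.4 kcal/mol, these steps stand so: the more downhill half has its saddle points at a median of 39%, the other half at 39%: within a point of each other: in this class the two halves do not part; this step is of the less downhill half. Three classes, computed alike and ordered by their median reaction energies, each with that median and, behind it, the median of how far the bonds have come at its saddle points: this step's own class, 372 steps: -53.4 kcal/mol, 39%; 375 steps of the kind a Diels-Alder reaction of a 2-pyrone with an alkyne: -32.2 kcal/mol, 33%; 354 steps of the kind a four-electron ring opening of a 1-azetine: -6.3 kcal/mol, 47%. Of every 100 steps of this step's class 0 have the bond in C10-C9's place further along at the saddle point, 83 the one in C3-O7's place, and in 17 the two are level or no call can be made; in this step C3-O7 is the further along. In this step's class the bonds have come within 3 points of the class's median in eight of ten or more of the steps: so much to allow for on a next step of the class.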